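`Cc1cc[c:9](-[c:1]2[n:6][o:5][c:4](=O)[o:3]2)o1>>Cc1cc[c:9]([N:6]=[C:1]=[O:3])o1.O=[C:4]=[O:5]`

`O=[c:4]1[o:5][n:6][c:1](-[c:9]2ccc(C(F)(F)F)o2)[o:3]1>>O=[C:4]=[O:5].FC(F)(F)c1cc[c:9]([N:6]=[C:1]=[O:3])o1`

Each of the two reactions drawn here, read from left to right, is a loss of carbon dioxide from a dioxazolone to an isocyanate (the Lossen type).

One group separates the two reactants: the furan ring carries a methyl group in the methyl member and a trifluoromethyl group in the trifluoromethyl member, and the rest of the drawing is identical. Each reactant joins a furan ring to a dioxazolone, a five-membered ring of two carbon atoms, two oxygen atoms and one nitrogen atom. The dioxazolone ring runs C1, N6, O5, C4, O3 and back to C1; C4 bears a carbonyl oxygen outside the ring, and C1 is bonded to C9 of the furan ring. The same bonds change in both members. C9-N6 forms, and the furan ring ends up on N6. C9-C1 breaks, N6-O5 breaks and C4-O3 breaks, which makes one new bond and three lost. C1-O3 rises to a double bond, and O5-C4 rises to a double bond. The changed group stands on the second furan carbon bonded to the furan oxygen. That oxygen lies between this carbon and C9, which places the group neither on a reacting atom nor on a neighbour of one. The products of each member are carbon dioxide, built from C4, O5 and the carbonyl oxygen, and an isocyanate whose chain of N6, C1 and O3 stands on C9 of the furan ring, with the methyl or trifluoromethyl group still in its place.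

A barrier means, for both members, the height above the reactant at its lowest located minimum; one set of geometries, from B3LYP-D3(BJ)/def2-SVP, serves both levels; every barrier below is an electronic energy in the gas phase; gaps of 1.0 kcal/mol or less are left uncalled. At B3LYP-D3(BJ)/def2-SVP the calculation gives 39.6 kcal/mol for the methyl member and 40.8 kcal/mol for the trifluoromethyl member, a gap of 1.2 kcal/mol with the methyl member as the lower. For the methyl member the barrier at ωB97M-V/def2-TZVP is 43.3 kcal/mol, for the trifluoromethyl member it is 43.6 kcal/mol; with 0.3 kcal/mol between the two, the barriers are too close to call. With the change of level the methyl member's barrier moves by +3.7 kcal/mol and the trifluoromethyl member's by +2.8 kcal/mol; the gap between the two, counted as the trifluoromethyl member's barrier less the methyl member's, changes from +1.2 kcal/mol to +0.3 kcal/mol, by 0.9 kcal/mol. Over 269 counted pairs, made of 190 reactions of this class, a single barrier moves by a median of 3.3 kcal/mol, the gap of a pair by a median of 0.3 kcal/mol, signs left aside; eight of ten gaps stay within 0.7 kcal/mol; of the 63 pairs whose gap is called at B3LYP-D3(BJ)/def2-SVP, the order at ωB97M-V/def2-TZVP is the same in 34, the reverse in 1 and too close to call in 28; this pair is among those counted. As for a further pair of this class, the gap at ωB97M-V/def2-TZVP is estimated as the gap at B3LYP-D3(BJ)/def2-SVP, plus or minus 0.7 kcal/mol in eight cases of ten; a barrier by itself moves by 3.3 kcal/mol in the median, at least twice as far as a gap (0.3 kcal/mol); these numbers leave aside how near either level comes to the truth. Here the gap moves by 0.9 kcal/mol, which is beyond the allowance of 0.7 kcal/mol; the pair's order, called at B3LYP-D3(BJ)/def2-SVP, comes too close to call at ωB97M-V/def2-TZVP.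

How often such an estimate holds was counted on some computed cases of the class; for further cases it may hold less often.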